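`COC(=O)[C@@H:3]1[CH2:8][N:1]1[N:5]=O`

I start with the drawing. The reactant is a three-membered ring. C3, C8 and N1 make up that ring. C3 carries the ester group and one hydrogen. C8 is a methylene end. N1 carries the nitroso group through N5. The step as drawn is `COC(=O)[C@@H:3]1[CH2:8][N:1]1[N:5]=O>>COC(=O)[CH:3]=[CH2:8].O=[N+:5]=[N-:1]`. As drawn, from left to right, this step is a cheletropic loss of nitrous oxide from an N-nitrosoaziridine.

I list what has to change. Two bonds break: C3-N1 and C8-N1. On the right, C3-C8 has become a double bond, and N1-N5 has become a double bond too. C3 has the ester group and C8 has two hydrogens, so C3-N1 and C8-N1 differ as drawn. That gives me my questions. Do the two ring bonds stretch evenly? Which one has gone further at the saddle point? Does the path pass through an intermediate?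

I take the lengths now. The computed ring has C3-N1 measuring 1.45 Å at the reactant end of the path and C8-N1 measuring 1.43 Å. At the saddle point I find lengths of 1.99 Å for C3-N1 and 1.56 Å for C8-N1 at the transition state. What moves there? The calculation gives a single imaginary frequency of 529i cm-1. C3-N1 makes up 85% of the stretching of the two breaking bonds in the imaginary mode.

Now I need a measure of progress. Charges are IAO charges and bond orders are Wiberg bond orders in the IAO basis, at B3LYP-D3(BJ)/def2-SVP. C3-N1 has covered 47% of the way to its product bond order at the transition state, and C8-N1 has covered 21% of the way to its product bond order. Along the path C8-N1 lags behind C3-N1. Along the path the bonds change in one stage. That settles the intermediate question.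

What about the two bonds that end up double? The saddle point has C3-C8 with a bond order of 1.15 at the transition state and N1-N5 with a bond order of 1.50.

Where does this point lie between the two ends? The two breaking bonds have made 34% of their change in bond order on average. This is an early transition state.

Does N1 take up charge on the way? It carries -0.12 e on N1 at the reactant end of the path and -0.19 e on N1 at the transition state.

Now the cost. Barriers are counted from the reactant at its lowest located minimum; unless something else is named they are given in free energy (harmonic, 1 atm), in the gas phase, at ωB97M-V/def2-TZVP//B3LYP-D3(BJ)/def2-SVP. The climb comes out as a barrier of 29.7 kcal/mol in free energy (harmonic, 1 atm) above the reactant at its lowest located minimum at ωB97M-V/def2-TZVP//B3LYP-D3(BJ)/def2-SVP in the gas phase. Where does the step end? It ends with a reaction energy of -37.5 kcal/mol in free energy (harmonic, 1 atm) between the separate, relaxed molecules of the two sides at ωB97M-V/def2-TZVP//B3LYP-D3(BJ)/def2-SVP in the gas phase.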